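At the reactant end of the path two molecules lie side by side with every bond still as drawn. One is `Cl[C:5]#[N+:6][O-:3]`, a chain in which the chlorine-bearing carbon C5 is joined to N6, and N6 to the terminal oxygen O3; N6 carries the formal positive charge and O3 the formal negative one. The other is `COC(=O)[C:1]1=[CH:7]C(=O)C=CC1=O`, a six-membered ring with two ketone groups and two ring double bonds. One of these double bonds is C7-C1. C1 bears the methyl ester group, and C7 bears a hydrogen atom.

The product `COC(=O)[C@:1]12C(=O)C=CC(=O)[C@H:7]1[C:5](Cl)=[N:6][O:3]2` shows what has to happen. C5-C7 forms and O3-C1 forms, so the atoms C5, N6 and O3 of the chain and the atoms C1 and C7 of the ring are closed into a new five-membered ring, fused to the six-membered one along C7-C1. C7-C1 drops to a single bond, and C5-N6 drops from a triple to a double bond. The chlorine atom stays on C5 and the ester group stays on C1, which becomes a carbon with four non-hydrogen neighbours. In the whole reaction, `Cl[C:5]#[N+:6][O-:3].COC(=O)[C:1]1=[CH:7]C(=O)C=CC1=O>>COC(=O)[C@:1]12C(=O)C=CC(=O)[C@H:7]1[C:5](Cl)=[N:6][O:3]2`, nothing is lost from either molecule.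

The drawn structures leave several matters open. How high is the barrier? Where on the path does the transition state lie? Do the two new bonds change together or one after the other?

Two conventions are needed for the discussion. On energies, barriers are counted from the complex of the two partners; unless something else is named they are given in electronic energy, in the gas phase, at B3LYP-D3(BJ)/def2-SVP. On the bonds, by bond order is meant the Wiberg bond order in the IAO basis, by charge the IAO charge.

The place to look at the beginning is the pair of contacts between the ends of the chain and the two carbon atoms of the ring double bond: at 1% of the stretch of the path in which the bonds change the electronic energy at B3LYP-D3(BJ)/def2-SVP in the gas phase is 3.3 kcal/mol above the complex of the two partners, with C5-C7 at 2.53 Å (bond order 0.07), O3-C1 at 2.60 Å (0.05).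

Next comes the top of the profile. For this cycloaddition the calculation gives a barrier of 6.7 kcal/mol in electronic energy above the complex of the two partners at B3LYP-D3(BJ)/def2-SVP in the gas phase. A second energy evaluation on the same geometries yields a barrier of 10.1 kcal/mol in electronic energy above the complex of the two partners at ωB97M-V/def2-TZVP//B3LYP-D3(BJ)/def2-SVP in the gas phase. As for the position of the saddle point, whose reacting atoms form a ring of five, the transition state lies at 27% of the stretch of the path in which the bonds change.

Beyond the top, the same two contacts remain the thing to watch, now read as bonds of the growing ring. In the middle of the stretch, at 50% of the stretch of the path in which the bonds change the electronic energy at B3LYP-D3(BJ)/def2-SVP in the gas phase is 0.5 kcal/mol above the complex of the two partners, with C5-C7 at 1.87 Å (bond order 0.63), O3-C1 at 2.20 Å (0.36).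

One question remains, that of the sequence of the two ring-closing events, and here the computed bond orders are followed over the whole stretch. On the carbon side, C5-C7 reaches half of its change at 41% of the stretch of the path in which the bonds change. On the oxygen side, O3-C1 reaches half of its change at 61% of that stretch. In the calculation, along the path C5-C7 changes before O3-C1.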